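The forecaster had the drawing to go on and nothing else: the two structures, the list of bonds that change, the level and the medium. It had no energy, no distance and no charge from the calculation in front of it. Here is the drawing: `C[C@@H](c1ccccc1F)[CH:3]=[O+:2][BH3-:4]>>C[C@@H](c1ccccc1F)[CH2:3][O:2][BH2:4]`. The step drawn here, read from left to right, is a hydride shift from boron to carbon in the Lewis adduct of a borane and a carbonyl compound.

On the left, B4 carries three hydrogens, H4 among them, and is bound to the oxygen O2. That oxygen is double-bonded to C3 and carries a formal plus charge, while B4 carries a formal minus charge. C3 holds its own hydrogen and the carbon that bears the methyl group and the ortho-fluorophenyl ring. B4 and C3 are both attached to O2, and that is all that separates them. On the right, the B4-H4 bond breaks, the H4-C3 bond forms, and C3-O2 drops to a single bond. Both formal charges are gone from the drawing on that side.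

The forecaster reasoned that the bound borane would drain electron density from C3 and leave that carbon waiting for a nucleophile. It reasoned that H4 would be the nucleophile. The forecaster thought everything needed was already in place, with no large reorganization of the rest of the molecule. A low barrier should go with a hydride transfer from an adduct that is already formed. The forecaster argued that an already polarized adduct and a strongly downhill step should bring the transition state early. The bond from boron to hydrogen should be only moderately stretched at that point, and the new bond to carbon should still be long. The whole geometry should look more like the reactant than the product.

Now to the calculation. A synthetic chemist asks first whether anything sits between the two ends. The path has a single stage. The saddle point on that path has a single imaginary frequency of 253i cm-1.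

Next comes the height of the climb, the number anyone planning a reaction wants. For the energies, the setting, unless another is named: electronic energy, ωB97M-V/def2-TZVP//B3LYP-D3(BJ)/def2-SVP, the gas phase, with a barrier measured from the minimum at the reactant end of the path. Keeping the structures of the saddle point and of the minima on both sides as B3LYP-D3(BJ)/def2-SVP gave them, the barrier in electronic energy above the minimum at the reactant end of the path in the gas phase is 14.2 kcal/mol at B3LYP-D3(BJ)/def2-SVP, 12.8 kcal/mol at PBE0-D3(BJ)/def2-SVP, 11.8 kcal/mol at PBE0-D3(BJ)/def2-TZVP, 13.4 kcal/mol at ωB97X-D/def2-SVP and 12.4 kcal/mol at ωB97M-V/def2-TZVP. The blind forecast of 9.0 kcal/mol for the barrier in electronic energy above the minimum at the reactant end of the path at ωB97M-V/def2-TZVP//B3LYP-D3(BJ)/def2-SVP in the gas phase lies 3.4 kcal/mol under the calculated value.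

The other end of the path deserves a look as well. The whole step comes with a reaction energy of -39.8 kcal/mol at ωB97M-V/def2-TZVP//B3LYP-D3(BJ)/def2-SVP in the gas phase, in electronic energy, between the minima at the two ends of the path.

Then there are the two bonds that hand the hydrogen over, and I take them one at a time. On the boron side, the structures have a B4-H4 distance of 1.22 Å at the reactant end of the path and a B4-H4 distance of 1.25 Å at the transition state. The forecast of 1.33 Å for B4-H4 is 0.08 Å longer than the calculated value and counts as a hit. On the carbon side, the product has an H4-C3 distance of 1.11 Å at the product end of the path, and the saddle point has an H4-C3 distance of 2.05 Å at the transition state. The forecast of 1.50 Å for H4-C3 is 0.55 Å shorter than the calculated value. The motion across the saddle point is worth reading too. H4-C3 makes up 99% of the stretching of the two forming and breaking bonds in the imaginary mode, and B4-H4 makes up 1% of the stretching of the two forming and breaking bonds in the imaginary mode.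

Lengths are one measure, and electrons are another. Here by bond order is meant the Wiberg bond order in the IAO basis, by charge the IAO charge, at B3LYP-D3(BJ)/def2-SVP. Boron shows a charge of -0.25 e on B4 at the reactant end of the path and a charge of -0.20 e on B4 at the transition state. The carbon receiving the hydrogen shows a charge of 0.28 e on C3 at the reactant end of the path and a charge of 0.32 e on C3 at the transition state. The travelling hydrogen shows a charge of -0.02 e on H4 at the reactant end of the path and a charge of -0.03 e on H4 at the transition state.

At the saddle point, the two bonds to the hydrogen come out with a bond order of 0.07 for H4-C3 and a bond order of 0.86 for B4-H4. The two bonds to oxygen stand at a bond order of 1.50 for C3-O2 and a bond order of 0.56 for B4-O2.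

How far along is the hydrogen's journey at that point? H4-C3 stands at 5% of its change in bond order, and B4-H4 stands at 11% of its change in bond order. On average the two forming and breaking bonds stand at 8% of their change in bond order, with a synchronicity of 0.62 at the transition state. That leaves the look of the saddle point as a whole. The blind forecast that the transition state would be early holds: the transition state is early.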